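In `C[Si-:7](C)[S@@H+:4]C>>C[SiH:7](C)[S:4]C`, the bond to be made is Si7-H4 and the bond to be broken is S4-H4.

As drawn, from left to right, this step is a shift of a hydrogen from sulfur to silicon in the Lewis adduct of a silylene with a single thiol molecule, the second half of the insertion into the S-H bond, computed in the gas phase.

What is the molecule on the left? The reactant `C[SH+:4][Si-:7](C)C` is neutral overall and carries two formal charges: a minus charge on Si7 and a plus charge on S4.

What sits at the two reacting atoms there? Si7 has three bonds as drawn, two of them to methyl groups. S4 also has three bonds, one of them to a methyl group and one to H4. The drawing marks S4 as a stereocentre.

What is the molecule on the right? The product `CS[SiH](C)C` carries no formal charge on any atom.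

Where does H4 stand in that product? It is bonded to Si7, which has four bonds as drawn. S4 has two bonds and is no longer a stereocentre.

The level is B3LYP-D3(BJ)/def2-SVP in the gas phase, for geometries and harmonic frequencies too; throughout this class one molecule becomes another; for both reaction energies the reactant side's energy is taken off the product side's: a difference between the reactant and the product, each at its lowest located minimum; each species counts as an ideal gas at 1 atm, 298.15 K; what is called the entropy term is minus the temperature times the change of entropy: plus where entropy is lost, minus where it is gained. The electronic reaction energy of this step, -52.5 kcal/mol, becomes -51.2 kcal/mol in free energy: the correction amounts to +1.3 kcal/mol. +0.9 kcal/mol is the entropy term by itself: with the count of molecules unchanged, translation carries over and rotation nearly so; beside the entropy term stands +0.4 kcal/mol of zero-point energy and thermal enthalpy. Over all 17,607 computed steps in which one molecule becomes another, whatever their class, none larger than 26 non-hydrogen atoms, the corrections have +0.1 kcal/mol as their median, and four in five of them lie from -1.6 kcal/mol to +3.1 kcal/mol; without a class to go by, the rule by the count of molecules gives the estimate: the electronic reaction energy itself, with a margin of 3.0 kcal/mol. +1.3 kcal/mol is the median correction of 141 counted steps of this one class; four in five of them lie from +0.5 kcal/mol to +2.2 kcal/mol; the step told here stands inside that range. The class's own rule puts the reaction energy in free energy of a further step of the class at its electronic reaction energy plus 1.3 kcal/mol, margin 0.9 kcal/mol, and at least four in five of the counted corrections lie that near the median; the margins told here describe the correction's spread, not the reaction energy's accuracy; 0.9 kcal/mol on a median correction of 1.3 kcal/mol: more than half: what the class adds for a further step is the direction of the correction more than a number. This step by the count of molecules: -52.5 kcal/mol unchanged, against -51.2 kcal/mol from the calculation, a gap of 1.3 kcal/mol, inside the count's margin of 3.0 kcal/mol. With the class's median, -52.5 kcal/mol plus 1.3 kcal/mol, the estimate for this step, -51.2 kcal/mol, meets the computed value to the tenth; of the two the class's rule lands nearer.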